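Take this reaction and look at which groups sit on or next to the reacting atoms: `O=Cc1ccc([C:5]#[N+:1][S-:6])cc1.CO[CH:3]=[CH2:4]>>CO[C@H:3]1[C:5](c2ccc(C=O)cc2)=[N:1][S:6][CH2:4]1`. The step drawn here, read from left to right, is a 1,3-dipolar cycloaddition of a nitrile sulfide to an alkene. Start with the molecule on the left, and follow its chain of C5, N1 and S6. C5 is joined to N1 by a triple bond, N1 carries a formal plus charge, and S6, at the end of the chain, carries a formal minus charge. What hangs on C5? A benzene ring, and at the position opposite C5 that ring bears a formyl group, which stands unchanged on both sides of the arrow. Now turn to the molecule on the right, methyl vinyl ether. C3 and C4 share a double bond. C3 bears a methoxy group and one hydrogen, while C4 is the methylene end, with two hydrogens and no other group. Which bonds have to change? C5-C3 forms, joining the carbon of the chain to the methoxy-bearing carbon. S6-C4 forms, joining the sulfur to the methylene end. C5-N1 drops to a double bond, and C3-C4 drops to a single bond. And what do you get? A new five-membered ring of C3, C5, N1, S6 and C4, with one nitrogen and one sulfur in it and both formal charges gone. C5 now bears the benzene ring beside its double bond to nitrogen, and C3, with its methoxy group and hydrogen, is a stereocentre, drawn with one configuration. Gas phase, electronic energies, barriers from the separated molecules; the geometries come from B3LYP-D3(BJ)/def2-SVP. 7.6 kcal/mol at B3LYP-D3(BJ)/def2-SVP, 10.8 kcal/mol at B3LYP-D3(BJ)/def2-TZVP: this step's barrier moves by +3.2 kcal/mol between the two. For that change the class's median is +3.0 kcal/mol over 453 steps computed alike; eight of ten lie between +2.2 kcal/mol and +4.1 kcal/mol; this step lies inside that span. The barrier at B3LYP-D3(BJ)/def2-SVP with the class's median added came within 1.1 kcal/mol of the barrier at B3LYP-D3(BJ)/def2-TZVP in eight of ten or more of these steps: allow for as much on a next step of the class. Held against this step: the sum, 10.6 kcal/mol, lies 0.2 kcal/mol from the barrier at B3LYP-D3(BJ)/def2-TZVP, 10.8 kcal/mol: inside the allowance.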